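What sits on or next to the reacting atoms? The drawing answers that: `Clc1ccc(-c2cc[c:1]([N:3]=[N+:2]=[N-:4])[n:7]c2)cc1>>Clc1ccc(-c2cc[c:1]3[n:3][n:2][n:4][n:7]3c2)cc1`. C1 of a pyridine ring carries the azide chain, with N3 bonded to C1, N2 in the middle and N4 at the free end. The ring nitrogen N7 is the direct neighbour of C1. The chlorophenyl group stands on the ring carbon opposite C1, and it has no bond to any reacting atom. What has to change? The new bond N7-N4 forms, and a five-membered ring of C1, N3, N2, N4 and N7 closes onto the pyridine ring. The step drawn here, read from left to right, is an azide-tetrazole ring closure.

The forecaster pictured N4 swinging toward N7 as the linear azide bends. It reasoned that the price would be that bending and the lost delocalization of the chain. It reasoned that the new sigma bond should more than repay this price in the closed form. The forecaster judged the chlorophenyl group too remote to do more than slightly raise the barrier. The forecaster expected a real barrier for the bending, and it expected the closed ring to lie slightly below the open azide.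

How high is the saddle point, and counted from what? Barriers are counted from the reactant at its lowest located minimum; unless something else is named they are given in electronic energy, in the gas phase, at ωB97M-V/def2-TZVP//B3LYP-D3(BJ)/def2-SVP. The calculation finds a 20.3 kcal/mol barrier in electronic energy above the reactant at its lowest located minimum at ωB97M-V/def2-TZVP//B3LYP-D3(BJ)/def2-SVP in the gas phase. The blind forecast of 21.0 kcal/mol for the barrier in electronic energy above the reactant at its lowest located minimum at ωB97M-V/def2-TZVP//B3LYP-D3(BJ)/def2-SVP in the gas phase lies 0.7 kcal/mol over the calculated value and counts as a hit.

Is that bare figure the one that matters for the molecule in motion? Zero-point vibration comes first, and with it the climb stands at a 19.7 kcal/mol barrier in electronic energy with zero-point energy above the reactant at its lowest located minimum at ωB97M-V/def2-TZVP//B3LYP-D3(BJ)/def2-SVP in the gas phase. The next kind of energy brings a 19.1 kcal/mol barrier in enthalpy above the reactant at its lowest located minimum at ωB97M-V/def2-TZVP//B3LYP-D3(BJ)/def2-SVP in the gas phase. The free energy of activation is the free-energy difference between the saddle point and the reactant, the quantity that enters the rate of the step. Its harmonic form gives a 20.6 kcal/mol barrier in free energy (harmonic, 1 atm) above the reactant at its lowest located minimum at ωB97M-V/def2-TZVP//B3LYP-D3(BJ)/def2-SVP in the gas phase. Treating the low modes after Grimme gives a 20.4 kcal/mol barrier in free energy (low modes after Grimme, 1 atm) above the reactant at its lowest located minimum at ωB97M-V/def2-TZVP//B3LYP-D3(BJ)/def2-SVP in the gas phase. What does the standard state do? The harmonic treatment yields a 20.6 kcal/mol barrier in free energy (harmonic, 1 M) above the reactant at its lowest located minimum at ωB97M-V/def2-TZVP//B3LYP-D3(BJ)/def2-SVP in the gas phase, and the Grimme treatment yields a 20.4 kcal/mol barrier in free energy (low modes after Grimme, 1 M) above the reactant at its lowest located minimum at ωB97M-V/def2-TZVP//B3LYP-D3(BJ)/def2-SVP in the gas phase.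

Does the answer hang on the method, with the geometries left alone? On the geometries optimised at B3LYP-D3(BJ)/def2-SVP, the saddle point's and those of the minima on both sides, the barrier in electronic energy above the reactant at its lowest located minimum in the gas phase comes to 20.8 kcal/mol at B3LYP-D3(BJ)/def2-SVP, 20.6 kcal/mol at B3LYP-D3(BJ)/def2-TZVP, 21.4 kcal/mol at M06-2X/6-31G(d) and 20.3 kcal/mol at ωB97M-V/def2-TZVP. Taking the basis set first, set against B3LYP-D3(BJ)/def2-SVP, B3LYP-D3(BJ)/def2-TZVP//B3LYP-D3(BJ)/def2-SVP moves the barrier, counted from the reactant at its lowest located minimum, by 0.1 kcal/mol, which counts as about the same, both in electronic energy in the gas phase. The other functional needs its own check: set against B3LYP-D3(BJ)/def2-SVP, M06-2X/6-31G(d)//B3LYP-D3(BJ)/def2-SVP moves the barrier, counted from the reactant at its lowest located minimum, by 0.6 kcal/mol, which counts as about the same, both in electronic energy in the gas phase.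

What of a surrounding medium? Going from the gas phase to a conductor-like polarizable continuum model of toluene at B3LYP-D3(BJ)/def2-SVP, in electronic energy, moves the barrier, counted from the reactant at its lowest located minimum, by 0.7 kcal/mol, which counts as about the same. Going from the gas phase to the SMD (solvation model based on density) continuum model of toluene at B3LYP-D3(BJ)/def2-SVP, in electronic energy, lowers the barrier, counted from the reactant at its lowest located minimum, by 1.4 kcal/mol. Going from the gas phase to a conductor-like polarizable continuum model of acetonitrile at B3LYP-D3(BJ)/def2-SVP, in electronic energy, lowers the barrier, counted from the reactant at its lowest located minimum, by 1.5 kcal/mol. Going from the gas phase to the SMD (solvation model based on density) continuum model of acetonitrile at B3LYP-D3(BJ)/def2-SVP, in electronic energy, lowers the barrier, counted from the reactant at its lowest located minimum, by 2.3 kcal/mol.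

Where does the step lead? The path closes with a reaction energy of -4.0 kcal/mol in electronic energy between the minima at the two ends of the path at ωB97M-V/def2-TZVP//B3LYP-D3(BJ)/def2-SVP in the gas phase. The second count comes to a reaction energy of -4.0 kcal/mol in electronic energy between the separate, relaxed molecules of the two sides at ωB97M-V/def2-TZVP//B3LYP-D3(BJ)/def2-SVP in the gas phase. The basis of the geometry search gives a reaction energy of 1.8 kcal/mol in electronic energy between the minima at the two ends of the path at B3LYP-D3(BJ)/def2-SVP in the gas phase. For the balance of the whole step, the blind forecast of -3.0 kcal/mol for the reaction energy in electronic energy between the separate, relaxed molecules of the two sides at ωB97M-V/def2-TZVP//B3LYP-D3(BJ)/def2-SVP in the gas phase lies 1.0 kcal/mol over the calculated value and counts as a hit.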